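Let us look first at what sits on the reacting atoms, and we take the ethyl member to draw it: `CC/[CH:9]=[N+:1](/C)[CH2-:2].COC[CH:5]=[CH2:3]>>CC[C@H:9]1[N:1](C)[CH2:2][C@@H:5](COC)[CH2:3]1`. The dipole is `CC/[CH:9]=[N+:1](/C)[CH2-:2]`: N1 in the middle bears a methyl group and the formal positive charge, C2 is a methylene end with the formal negative charge, and C9 carries one hydrogen and an ethyl group. The alkene is `COC[CH:5]=[CH2:3]`: C3 is its terminal methylene, and C5 carries the methoxymethyl group. This alkene stays the same in all four members. The methyl group on N1 and the methylene end C2 stay the same too.

Two bonds form, C9-C3 and C2-C5, and the C3-C5 and N1-C9 double bonds each drop to a single bond. The drawn product, `CC[C@@H]1C[C@H](COC)CN1C`, is a ring of five atoms with one nitrogen in it.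

What varies is the group on C9, and C9 is itself one of the carbons that take up a new bond. The ethyl member and the methyl member, `C/[N+:1]([CH2-:2])=[CH:9]/C`, belong together: a saturated carbon is attached to C9. The acetyl member, `C/[N+:1]([CH2-:2])=[CH:9]/[C:8](C)=O`, and the vinyl member, `C=C/[CH:9]=[N+:1](/C)[CH2-:2]`, make the second pair: in each, the atom attached to C9 carries a double bond of its own, to oxygen at C8 in the acetyl member and to carbon in the vinyl member.

What might each group do to the barrier? The forecaster reasoned that a methyl or ethyl group would leave the dipole charge undisturbed and the barrier low. It thought that methyl should come lowest as the smallest group. Ethyl should sit just above it, with one extra carbon that must rotate out of the way. The forecaster expected a vinyl group to spread the dipole over a longer chain and to lower its starting energy. That gain should be partly lost as C9 pyramidalises, which would place the vinyl member above the two alkyl members. The forecaster argued that an acetyl group would do the same thing more strongly. It expected the carbonyl to pull electron density out of the dipole and to lower the filled orbital that must engage the alkene. The forecaster judged that the acetyl member would pay the largest cost and have the highest barrier.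

Let us bring in energies now. Here the level is ωB97M-V/def2-TZVP//B3LYP-D3(BJ)/def2-SVP in the gas phase, energies are told in electronic energy and a barrier is measured from the separated molecules, save where something else is named.

The blind forecast that the barriers would rise in the order the methyl member, the ethyl member, the vinyl member and the acetyl member holds as far as the calculation tells them apart: in rising order of the barrier in electronic energy above the separated molecules at ωB97M-V/def2-TZVP//B3LYP-D3(BJ)/def2-SVP in the gas phase: the ethyl member, -0.2 kcal/mol, and the methyl member, -0.1 kcal/mol, and the vinyl member, 0.4 kcal/mol, about the same; the acetyl member, 3.9 kcal/mol. The four members span a range of 4.1 kcal/mol between the lowest and the highest value of the barrier in electronic energy above the separated molecules at ωB97M-V/def2-TZVP//B3LYP-D3(BJ)/def2-SVP in the gas phase in the series.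

Which other quantity moves from member to member? We begin with the reaction energy. In rising order of the reaction energy in electronic energy between the separate, relaxed molecules of the two sides at ωB97M-V/def2-TZVP//B3LYP-D3(BJ)/def2-SVP in the gas phase: the ethyl member, -73.6 kcal/mol, and the methyl member, -73.3 kcal/mol, about the same; the vinyl member, -70.4 kcal/mol; the acetyl member, -57.7 kcal/mol.

Next we turn to the new bonds themselves, and first we fix what we count. The bond orders are of Wiberg's kind, in the IAO basis, at B3LYP-D3(BJ)/def2-SVP. The transition state is early in all four members.

We take the ethyl member again. C9-C3 and C2-C5 are about equally far along at the transition state of the ethyl member, and on average the two forming bonds stand at 20% of their change in bond order at the transition state of the ethyl member. Now we go to the methyl member. C9-C3 and C2-C5 are about equally far along at the transition state of the methyl member, and on average the two forming bonds stand at 23% of their change in bond order at the transition state of the methyl member.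

On the board we now write the acetyl member bond by bond: C9-C3 has covered 24% of the way to its product bond order at the transition state of the acetyl member, and C2-C5 has covered 35% of the way to its product bond order. On average the two forming bonds stand at 29% of their change in bond order. The vinyl member goes beside it: C9-C3 has covered 23% of the way to its product bond order at the transition state of the vinyl member, and C2-C5 has covered 28% of the way to its product bond order. On average the two forming bonds stand at 25% of their change in bond order.

How evenly do the two new bonds change across the series? In rising order of the synchronicity at the transition state: the acetyl member, 0.82; the vinyl member, 0.89; the ethyl member, 0.99, and the methyl member, 0.99, about the same.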